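`c1ccc(-c2ccc[c:3]([N+:9]#[C-:5])c2)cc1`

Two bonds are our business today, C3-C5 and C3-N9, and you can read both off the reaction as drawn: `c1ccc(-c2ccc[c:3]([N+:9]#[C-:5])c2)cc1>>c1ccc(-c2ccc[c:3]([C:5]#[N:9])c2)cc1`. The step drawn here, read from left to right, is a rearrangement of an isocyanide to a nitrile.

What is the reactant? It is a biphenyl, two benzene rings joined by a single carbon-carbon bond. One of these rings is a plain phenyl group. The other ring carries a second group at C3, and you find C3 meta to the ring carbon that bears the phenyl group.

What sits on C3? The isocyanide group, attached through its nitrogen, N9. As drawn, C3-N9 is a single bond from a ring carbon to a nitrogen with a formal positive charge. N9 is joined by a triple bond to C5, the terminal carbon, which has a formal negative charge and bears no other atom. Count the neighbours: C3 has two ring carbons and N9, N9 has C3 and C5, and C5 has N9 alone.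

How many atoms carry a label? Three: C3, C5 and N9. The phenyl group and the ring hydrogens stand as drawn on both sides of the arrow, and the triple bond between C5 and N9 is drawn triple on both sides as well.

Now read the change. C3-N9 breaks and C3-C5 forms, while C3 keeps its two ring neighbours. What is new in the product? The new C3-C5 bond puts a cyano group on the ring: C3 now bears C5, and N9 is an uncharged terminal nitrogen.

Electronic energies in the gas phase, barriers from the reactant at its lowest located minimum; both levels on geometries from B3LYP-D3(BJ)/def2-SVP. 42.2 kcal/mol at B3LYP-D3(BJ)/def2-SVP, 39.4 kcal/mol at B3LYP-D3(BJ)/def2-TZVP: this step's barrier moves by -2.8 kcal/mol between the two. Among the 192 steps of its class computed alike the median move is -2.8 kcal/mol; between -3.4 kcal/mol and -2.5 kcal/mol lie eight of ten: this step lies inside that span. Add the class's median to a barrier at B3LYP-D3(BJ)/def2-SVP: in eight of ten or more of these steps the sum lay within 0.6 kcal/mol of the barrier at B3LYP-D3(BJ)/def2-TZVP; on a next step of the class allow for as much. Tried on this step: 39.4 kcal/mol expected, 39.4 kcal/mol found at B3LYP-D3(BJ)/def2-TZVP: off by 0.0 kcal/mol, inside the allowance.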